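Question: how high is the barrier when `COC(=O)[CH:8]=[N+:3]=[N-:1]` adds to `[CH:7]#[C:6]C(F)(F)F` to give `COC(=O)[C@@H]1N=NC=C1C(F)(F)F`, and what does that word mean here?

Start with the structures as drawn. C8, the carbon end of the diazo group, bears the methyl ester group and a hydrogen. N3 is the middle nitrogen and N1 the terminal one. On the alkyne, C6 bears the trifluoromethyl group and C7 a hydrogen. Two bonds form, C8-C6 and N1-C7. C8-N3 drops to a single bond, and the triple bond C6-C7 is drawn as a double bond in the product. The reacting atoms form a ring of five atoms at the transition state, with the ester carbonyl group s-cis to the C8-N3 bond.

The forecaster reasoned that no bond is broken outright, so the climb should stay within ordinary reach of a cycloaddition. It thought that the trifluoromethyl group would make the alkyne a willing partner for the dipole, and that the s-cis shape should add some repulsion between the ester and the trifluoromethyl group. The forecaster expected much energy to be released, since two pi bonds would be traded for two sigma bonds and a ring.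

For the answer a convention is needed: energies are given in electronic energy at ωB97M-V/def2-TZVP//B3LYP-D3(BJ)/def2-SVP in the gas phase, unless something else is named, and a barrier is counted from the separated molecules. The saddle point then stands for a barrier of 15.1 kcal/mol in electronic energy above the separated molecules at ωB97M-V/def2-TZVP//B3LYP-D3(BJ)/def2-SVP in the gas phase. On this height, the blind forecast of 14.0 kcal/mol for the barrier in electronic energy above the separated molecules at ωB97M-V/def2-TZVP//B3LYP-D3(BJ)/def2-SVP in the gas phase was 1.1 kcal/mol too low, which counts as a hit. The product side of the step comes with a -51.0 kcal/mol reaction energy in electronic energy between the separate, relaxed molecules of the two sides at ωB97M-V/def2-TZVP//B3LYP-D3(BJ)/def2-SVP in the gas phase. The blind forecast of -52.0 kcal/mol for the reaction energy in electronic energy between the separate, relaxed molecules of the two sides at ωB97M-V/def2-TZVP//B3LYP-D3(BJ)/def2-SVP in the gas phase was 1.0 kcal/mol too low, which counts as a hit.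

Now the starting point of the count. The two partners can meet in a complex, and the same saddle point then means a barrier of 19.1 kcal/mol in electronic energy above the complex of the two partners at ωB97M-V/def2-TZVP//B3LYP-D3(BJ)/def2-SVP in the gas phase. At the level of the geometries, counted from the complex of the two partners the barrier in electronic energy at B3LYP-D3(BJ)/def2-SVP in the gas phase is 6.5 kcal/mol higher than counted from the separated molecules. The depth of the complex is no sharp number here: in a double-zeta basis close partners borrow each other's basis functions, and that lowers both the complex and the transition state by a few kcal/mol against the separated molecules.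

Finally the level of theory. With nothing else changed, on the geometries optimised at B3LYP-D3(BJ)/def2-SVP, the saddle point's and those of the minima on both sides, the barrier in electronic energy above the separated molecules in the gas phase comes to 10.1 kcal/mol at B3LYP-D3(BJ)/def2-SVP, 11.9 kcal/mol at M06-2X/6-31G(d), 16.7 kcal/mol at M06-2X/def2-TZVP and 15.1 kcal/mol at ωB97M-V/def2-TZVP. Against the geometry's own level, going from B3LYP-D3(BJ)/def2-SVP to M06-2X/6-31G(d)//B3LYP-D3(BJ)/def2-SVP, in electronic energy in the gas phase, raises the barrier, counted from the separated molecules, by 1.8 kcal/mol. In the triple-zeta variant, going from B3LYP-D3(BJ)/def2-SVP to M06-2X/def2-TZVP//B3LYP-D3(BJ)/def2-SVP, in electronic energy in the gas phase, raises the barrier, counted from the separated molecules, by 6.6 kcal/mol.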